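`O=[N+]([O-])/[CH:9]=[CH:7]/[CH:2]=[CH2:1].CNC(=O)[CH:5]=[CH2:4]`

The bonds change within a ring of six reacting atoms: C1, C2, C7 and C9 of the nitro-substituted diene `C=C/C=C/[N+](=O)[O-]`, held s-cis, and C4 and C5 of the acrylamide `C=CC(=O)NC`. With labels the step is `O=[N+]([O-])/[CH:9]=[CH:7]/[CH:2]=[CH2:1].CNC(=O)[CH:5]=[CH2:4]>>CNC(=O)[C@@H:5]1[C@@H:9]([N+](=O)[O-])[CH:7]=[CH:2][CH2:1][CH2:4]1`. C1-C4 forms and C9-C5 forms. C1-C2, C7-C9 and C4-C5 each drop to a single bond, while C2-C7 rises to a double bond. In the product `CNC(=O)[C@H:5]1[CH2:4][CH2:1][CH:2]=[CH:7][C@@H:9]1[N+](=O)[O-]` the nitro group on C9 and the amide group on C5 stand on neighbouring ring carbons. The saddle point treated here is the exo one.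

The structures leave several things open. How high is the barrier of this saddle point? From which starting point is it counted? How does the value depend on the level applied to one and the same set of geometries, and on a surrounding medium? Each of these questions has its own answer, and a quoted barrier is complete only when its convention is named with it.

The convention comes first: unless something else is named, an energy here is an electronic energy at ωB97M-V/def2-TZVP on geometries from B3LYP-D3(BJ)/def2-SVP in the gas phase, and a barrier is counted from the separated molecules. In that convention the calculation yields a barrier in electronic energy above the separated molecules at ωB97M-V/def2-TZVP//B3LYP-D3(BJ)/def2-SVP in the gas phase that comes to 14.2 kcal/mol.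

What of the starting point of the count? For the same saddle point one also obtains a barrier in electronic energy above the complex of the two partners at ωB97M-V/def2-TZVP//B3LYP-D3(BJ)/def2-SVP in the gas phase that comes to 20.1 kcal/mol. The distance between the two zeros is also available at the level of the geometries: counted from the complex of the two partners the barrier in electronic energy at B3LYP-D3(BJ)/def2-SVP in the gas phase is 8.8 kcal/mol higher than counted from the separated molecules. The depth of the complex is no sharp number here: in a double-zeta basis close partners borrow each other's basis functions, and that lowers both the complex and the transition state by a few kcal/mol against the separated molecules.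

Next comes the level of theory, with the geometries kept as they are. Set side by side, on the geometries optimised at B3LYP-D3(BJ)/def2-SVP, the saddle point's and those of the minima on both sides, the barrier in electronic energy above the separated molecules in the gas phase comes to 6.2 kcal/mol at B3LYP-D3(BJ)/def2-SVP, 16.9 kcal/mol at B3LYP/6-31G(d), 12.8 kcal/mol at M06-2X/def2-TZVP, 8.4 kcal/mol at PBE0-D3(BJ)/def2-TZVP and 14.2 kcal/mol at ωB97M-V/def2-TZVP. Against the geometry's own level the shifts can be stated one by one. Going from B3LYP-D3(BJ)/def2-SVP to B3LYP/6-31G(d)//B3LYP-D3(BJ)/def2-SVP, in electronic energy in the gas phase, raises the barrier, counted from the separated molecules, by 10.7 kcal/mol. Going from B3LYP-D3(BJ)/def2-SVP to M06-2X/def2-TZVP//B3LYP-D3(BJ)/def2-SVP, in electronic energy in the gas phase, raises the barrier, counted from the separated molecules, by 6.7 kcal/mol. Going from B3LYP-D3(BJ)/def2-SVP to PBE0-D3(BJ)/def2-TZVP//B3LYP-D3(BJ)/def2-SVP, in electronic energy in the gas phase, raises the barrier, counted from the separated molecules, by 2.3 kcal/mol.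

There remains the medium, treated by two continuum models for each of two solvents. For toluene, going from the gas phase to a conductor-like polarizable continuum model of toluene at B3LYP-D3(BJ)/def2-SVP, in electronic energy, raises the barrier, counted from the separated molecules, by 1.8 kcal/mol. With the other model of the same solvent, going from the gas phase to the SMD (solvation model based on density) continuum model of toluene at B3LYP-D3(BJ)/def2-SVP, in electronic energy, raises the barrier, counted from the separated molecules, by 1.9 kcal/mol. For acetonitrile, going from the gas phase to a conductor-like polarizable continuum model of acetonitrile at B3LYP-D3(BJ)/def2-SVP, in electronic energy, raises the barrier, counted from the separated molecules, by 3.5 kcal/mol. Finally, going from the gas phase to the SMD (solvation model based on density) continuum model of acetonitrile at B3LYP-D3(BJ)/def2-SVP, in electronic energy, raises the barrier, counted from the separated molecules, by 2.9 kcal/mol.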